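A: Start at the reactant end, with every bond as drawn: `[H]/[N:6]=[N+:9](/[C-:1]=C)[C:5](=C)C=C`. N9 carries the formal positive charge and three neighbours: N6 by a double bond, the carbanionic carbon C1, and C5 of the butadienyl group. C1 carries the formal negative charge and is part of a vinyl unit.

B: And the product?

A: `[H]/[N:6]=[N:9]/[C:1](=C)[C:5](=C)C=C`. The butadienyl group has moved from N9 to the neighbouring C1. C5-N9 breaks and C1-C5 forms. Both formal charges are gone, and N9 keeps two neighbours, N6 and C1.

B: So C5 migrates between two atoms that are themselves bonded. While it does, C1, N9 and C5 are all in contact. What do you want to know?

A: Three things. Where on the path does the transition state lie? How high is it? And what do the two changing bonds of C5 look like there and at the end?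

B: Set the conventions before any value appears.

A: For the bonds, by bond order is meant the Wiberg bond order in the IAO basis, by charge the IAO charge. For the energies, unless something else is named, an energy here is an electronic energy at B3LYP-D3(BJ)/def2-SVP in the gas phase, and a barrier is counted from the minimum at the reactant end of the path.

B: Then take the location. Where is the top?

A: In the calculation, the transition state lies at 37% of the stretch of the path in which the bonds change.

B: How does that count on the scale of the bond changes?

A: Judged by how far the bond changes have come, the transition state is early.

B: Look at C5 at that place, then. It is held by N9 and reached for by C1. What are the two distances and bond orders?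

A: 37% into the stretch of the path in which the bonds change, the electronic energy at B3LYP-D3(BJ)/def2-SVP in the gas phase stands at 32.3 kcal/mol above the minimum at the reactant end of the path; C1-C5 is 1.85 Å long (bond order 0.44), C5-N9 is 1.64 Å long (0.64).

B: Does each bond have a marker for its own progress?

A: Yes, one each. C1-C5 reaches half of its change at 42% of the stretch of the path in which the bonds change. C5-N9 reaches half of its change at 47% of that stretch.

B: I will leave those two statements side by side as they are. Is there any resting place between the ends, or a second hump?

A: The computed profile settles that: the path has a single stage.

B: Now the height. State it as the barrier of the step.

A: The geometry level yields a 32.3 kcal/mol barrier in electronic energy above the minimum at the reactant end of the path at B3LYP-D3(BJ)/def2-SVP in the gas phase.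

B: Is there a check with another functional on the same geometries?

A: There is, and it returns a 32.7 kcal/mol barrier in electronic energy above the minimum at the reactant end of the path at ωB97M-V/def2-TZVP//B3LYP-D3(BJ)/def2-SVP in the gas phase.

B: Then go on to the product end. What remains to look at is whether C5 still has any contact with N9, how C1-C5 stands as a bond between two vinylic carbons, and where the energy has arrived.

A: At the close of the stretch, 98% into the stretch of the path in which the bonds change, the electronic energy at B3LYP-D3(BJ)/def2-SVP in the gas phase stands at 21.5 kcal/mol below the minimum at the reactant end of the path; C1-C5 is 1.52 Å long (bond order 0.95), C5-N9 is 2.16 Å long (0.04).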